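A: The bonds to name in `CS[C@@]1(C)C[C@H:8]2[CH:3]=[CH:4][C@@H:6]1[N:9]=[N:7]2>>CS[C@@]1(C)C[CH:8]=[CH:3][CH:4]=[CH:6]1.[N:7]#[N:9]` are C8-N7 and N9-C6, and both break.

B: What does the reactant look like around them?

A: C8 and C6 are bridgeheads joined by three bridges: N7 and N9 form one, C3 and C4 another, and the third is a methylene on C8 linked to a carbon on C6 that bears the methyl and methylthio groups.

B: And the products as drawn?

A: Cutting both bonds frees `N#N` and leaves `CS[C@]1(C)[CH:6]=[CH:4][CH:3]=[CH:8]C1`, whose carbon ring has six atoms. In that ring C8-C3 rises to a double bond, C6-C4 rises to a double bond, and C4-C3 drops to a single bond.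

A: As drawn, from left to right, this step is a retro-Diels-Alder loss of dinitrogen from the bicyclic adduct of an azine and an alkene.

B: How high is the saddle point above the reactant? Does one number describe it? Does the answer stay the same when the level of theory changes, or when a continuum surrounds the molecule?

A: What follows is electronic energy at ωB97M-V/def2-TZVP on geometries from B3LYP-D3(BJ)/def2-SVP in the gas phase wherever nothing else is named, with each barrier counted from the reactant at its lowest located minimum. The climb to the saddle point comes out as a barrier of 9.3 kcal/mol at ωB97M-V/def2-TZVP//B3LYP-D3(BJ)/def2-SVP in the gas phase, in electronic energy, above the reactant at its lowest located minimum.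

B: Keep the structures and change the functional. What comes out then?

A: With the saddle point and the minima on both sides kept as optimised at B3LYP-D3(BJ)/def2-SVP, the barrier in electronic energy above the reactant at its lowest located minimum in the gas phase comes to 6.0 kcal/mol at B3LYP-D3(BJ)/def2-SVP, 5.2 kcal/mol at B3LYP/6-31G(d), 7.9 kcal/mol at M06-2X/def2-TZVP and 9.3 kcal/mol at ωB97M-V/def2-TZVP.

B: Set each against the level that made the geometries.

A: Take the two comparisons one at a time. From B3LYP-D3(BJ)/def2-SVP to B3LYP/6-31G(d)//B3LYP-D3(BJ)/def2-SVP the barrier, counted from the reactant at its lowest located minimum, moves by 0.8 kcal/mol, which counts as about the same; both barriers are in electronic energy in the gas phase. From B3LYP-D3(BJ)/def2-SVP to M06-2X/def2-TZVP//B3LYP-D3(BJ)/def2-SVP the barrier, counted from the reactant at its lowest located minimum, rises by 1.9 kcal/mol; both barriers are in electronic energy in the gas phase.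

B: What does a surrounding continuum do to the saddle-point number?

A: Two models of one solvent come first. The barrier, counted from the reactant at its lowest located minimum, rises by 2.2 kcal/mol on the way from the gas phase into a conductor-like polarizable continuum model of acetonitrile, at B3LYP-D3(BJ)/def2-SVP, in electronic energy. The barrier, counted from the reactant at its lowest located minimum, rises by 2.5 kcal/mol on the way from the gas phase into the SMD (solvation model based on density) continuum model of acetonitrile, at B3LYP-D3(BJ)/def2-SVP, in electronic energy.

B: And the other solvent?

A: Again there are two models. The barrier, counted from the reactant at its lowest located minimum, rises by 1.2 kcal/mol on the way from the gas phase into a conductor-like polarizable continuum model of toluene, at B3LYP-D3(BJ)/def2-SVP, in electronic energy. The barrier, counted from the reactant at its lowest located minimum, rises by 1.2 kcal/mol on the way from the gas phase into the SMD (solvation model based on density) continuum model of toluene, at B3LYP-D3(BJ)/def2-SVP, in electronic energy.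

B: Where does the step lead?

A: The step shows a -43.6 kcal/mol reaction energy at ωB97M-V/def2-TZVP//B3LYP-D3(BJ)/def2-SVP in the gas phase, in electronic energy, between the minima at the two ends of the path. The same path carries a -42.2 kcal/mol reaction energy at B3LYP-D3(BJ)/def2-SVP in the gas phase, in electronic energy, between the minima at the two ends of the path.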